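How far along its path does the saddle point of this step lie, how does that go with the reaction energy, and does this step go with its class?

At the reactant end of the path, before any bond has started to change, there is one molecule, `COC(=O)C1=C[C@@H]2C(=O)O[C@H]1C=C2C1CC1`, and the whole step, with its reacting atoms labelled, is `COC(=O)[C:8]1=[CH:7][C@@H:1]2[C:2](=O)[O:11][C@H:3]1[CH:10]=[C:9]2C1CC1>>COC(=O)[c:8]1[cH:7][cH:1][c:9](C2CC2)[cH:10][cH:3]1.O=[C:2]=[O:11]`. The step drawn here, read from left to right, is a retro-Diels-Alder loss of carbon dioxide from the bicyclic adduct of a 2-pyrone and an alkyne.

Take the reactant atom by atom. C1 and C3 are the two bridgehead carbons, and each bears one hydrogen. Three bridges join them. One bridge runs from C1 through C7 and C8 to C3 and holds the double bond C7-C8. Another runs from C1 through C9 and C10 to C3 and holds the double bond C9-C10. The remaining bridge has two atoms: C2, a carbonyl carbon bonded to C1, and O11, the ring oxygen bonded to C3. Each pair of bridges closes a six-membered ring through the two bridgeheads.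

Now the groups at the reacting atoms. C8 bears the methyl ester group and is bonded directly to C3, the carbon that holds O11. C7, its partner in the double bond, bears one hydrogen and is bonded to C1. C9 bears the cyclopropyl group and is bonded directly to C1, the carbon that holds C2. C10, its partner in the double bond, bears one hydrogen and is bonded to C3.

Two bonds break, C1-C2 and C3-O11, and no bond forms. These two bonds stand at the two ends of the same bridge, so that bridge leaves whole, as `O=[C:2]=[O:11]`, and C2-O11 rises to a double bond. The six carbons left behind, C1, C7, C8, C3, C10 and C9, make up the benzene ring of `COC(=O)[c:8]1[cH:7][cH:1][c:9](C2CC2)[cH:10][cH:3]1`. In that ring C1-C7, C1-C9, C3-C8 and C3-C10 gain double-bond character, and the drawn double bonds C7-C8 and C9-C10 become ring bonds of the benzene ring. The ester group on C8 and the cyclopropyl group on C9 end up at opposite corners of the ring, and C1 and C3 each keep their hydrogen.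

A bond's progress is the share made of its change in Wiberg bond order from end to end of the path; the energies, electronic, in the gas phase, at B3LYP-D3(BJ)/def2-SVP, count from the minimum at the reactant end of the path. The barrier comes to 12.4 kcal/mol, the reaction energy to -51.3 kcal/mol. The saddle point in numbers: C1-C2 1.72 Å (bond order 0.67) and C3-O11 1.93 Å (bond order 0.45). On the mean the two breaking bonds have come 37% of their way at the saddle point; the 372 steps of its class computed alike show a median of 39%, eight of ten between 36% and 41%: this step lies at the lower edge of that span, within a point of its end. Cut in two at their median reaction energy, -53.4 kcal/mol, these steps stand so: the more downhill half has its saddle points at a median of 39%, the other half at 39%: within a point of each other: in this class the two halves do not part; this step is of the less downhill half. From class to class: of the 167 classes computed alike, the third whose median reaction energies are the most downhill (-107.9 kcal/mol to -35.0 kcal/mol) has its classes' saddle points at a median of 26%, the middle third 39%, the third at the uphill end (-7.8 kcal/mol to +38.4 kcal/mol) 51%; this step's class, at -53.4 kcal/mol, is of the first third; for related steps textbooks know this direction, the more downhill the earlier the saddle point, as the Hammond postulate. Over the steps of this step's class the bond in C1-C2's place is the further along at the saddle point in 0 of every 100, the one in C3-O11's place in 83; in 17 the two are level or no call can be made; in this step C3-O11 is the further along. In this step's class the bonds have come within 3 points of the class's median in eight of ten or more of the steps: so much to allow for on a next step of the class.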